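Start from the drawing: `N#CC[N:4]=[N+:6]=[N-:5].CC(C)(C)O/[CH:8]=[CH:1]/C>>CC(C)(C)O[C@@H:8]1[N:4](CC#N)[N:6]=[N:5][C@H:1]1C` On the nitrogen side, N4 carries a cyanomethyl group, N6 stands in the middle of the chain with the formal positive charge, and N5 sits at its end with the formal negative charge. On the carbon side, C8 and C1 share a double bond; C8 carries a tert-butoxy group, joined through its oxygen, and C1 carries a methyl group. The product shows which new connections are needed. N4-C8 forms and N5-C1 forms, and these two bonds link C8, N4, N6, N5 and C1 into a five-membered ring. C8-C1 drops to a single bond, and so does N4-N6. In the product, then, the carbon with the tert-butoxy group is bonded to the nitrogen with the cyanomethyl group, and the carbon with the methyl group is bonded to N5.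

The step drawn here, read from left to right, is a 1,3-dipolar cycloaddition of an azide to an alkene.

That much needs no calculation. What needs one is the height of the pass on the way to the product, and a sceptic asks at once what the word barrier refers to. Which energy is meant? Counted from what zero? With which method, and in which medium? One saddle point can carry several correct numbers, so each has to arrive with its conditions attached.

The setting, unless another is named: electronic energy, ωB97M-V/def2-TZVP//B3LYP-D3(BJ)/def2-SVP, the gas phase, with a barrier measured from the separated molecules.

For this saddle point, the calculation finds a barrier of 17.9 kcal/mol at ωB97M-V/def2-TZVP//B3LYP-D3(BJ)/def2-SVP in the gas phase, in electronic energy, above the separated molecules.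

Does that figure belong to the structure, or to the method that scored it? The test is to hold the geometries fixed and change the method alone. With the saddle point and the minima on both sides kept as optimised at B3LYP-D3(BJ)/def2-SVP, the barrier in electronic energy above the separated molecules in the gas phase comes to 9.4 kcal/mol at B3LYP-D3(BJ)/def2-SVP, 7.6 kcal/mol at B3LYP-D3(BJ)/6-31G(d), 14.1 kcal/mol at ωB97X-D/def2-SVP and 17.9 kcal/mol at ωB97M-V/def2-TZVP.

What has to be known next is the size of each shift against the method that produced those geometries. With B3LYP-D3(BJ)/def2-SVP as the reference, B3LYP-D3(BJ)/6-31G(d)//B3LYP-D3(BJ)/def2-SVP gives a barrier, counted from the separated molecules, that is 1.8 kcal/mol lower, in electronic energy in the gas phase. With B3LYP-D3(BJ)/def2-SVP as the reference, ωB97X-D/def2-SVP//B3LYP-D3(BJ)/def2-SVP gives a barrier, counted from the separated molecules, that is 4.7 kcal/mol higher, in electronic energy in the gas phase.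

One question is still open: what does a continuum medium around the molecules do to the barrier, and how much does the answer depend on the model chosen for it? Take one solvent through two models. Going from the gas phase to a conductor-like polarizable continuum model of acetonitrile at B3LYP-D3(BJ)/def2-SVP, in electronic energy, raises the barrier, counted from the separated molecules, by 3.0 kcal/mol. Going from the gas phase to the SMD (solvation model based on density) continuum model of acetonitrile at B3LYP-D3(BJ)/def2-SVP, in electronic energy, raises the barrier, counted from the separated molecules, by 1.4 kcal/mol.

Now the second solvent, through the same two models. Going from the gas phase to a conductor-like polarizable continuum model of toluene at B3LYP-D3(BJ)/def2-SVP, in electronic energy, raises the barrier, counted from the separated molecules, by 1.7 kcal/mol. Going from the gas phase to the SMD (solvation model based on density) continuum model of toluene at B3LYP-D3(BJ)/def2-SVP, in electronic energy, moves the barrier, counted from the separated molecules, by 0.1 kcal/mol: the two values count as about the same.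

Where does the step lead, once the ring has closed? The path ends with a -29.0 kcal/mol reaction energy at ωB97M-V/def2-TZVP//B3LYP-D3(BJ)/def2-SVP in the gas phase, in electronic energy, between the minima at the two ends of the path. The reference method gives a -24.8 kcal/mol reaction energy at B3LYP-D3(BJ)/def2-SVP in the gas phase, in electronic energy, between the minima at the two ends of the path.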